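Question: for the step `CN[C:1](=O)[CH:2]=[O:4]>>CN[C:1](=O)[O+:4]=[CH-:2]`, which bonds change between which atoms, and what barrier do two kinds of calculation assign to it? The bonds that change in this step: a carbon-oxygen bond forms and a carbon-carbon bond breaks; the members of its class, steps that start from one molecule, drawn from two public data sets and recomputed here, share this pattern. For the class it counts which bonds change and which of them share an atom, nothing else in the molecule; no member has more than 9 non-hydrogen atoms. C1 is the carbonyl carbon of an amide: it carries a doubly bonded oxygen and a methylamino group, whose nitrogen bears one hydrogen and one methyl group. Its remaining neighbour is C2, the carbon of an aldehyde group, which carries one hydrogen and is doubly bonded to O4. The reactant `CN[C:1](=O)[CH:2]=[O:4]` has six non-hydrogen atoms and no formal charge, and its two carbonyl groups stand side by side. In this molecule O4 is joined to C1 through C2. The step starts from this one molecule, with no partner. C1-O4 forms and C1-C2 breaks, and these two bonds share C1. At the saddle point C1, C2 and O4 form a ring of three atoms. In the product `[CH-:2]=[O+:4][C:1](=O)NC` the new bond joins O4 to C1, so that O4 links C1 and C2 and bears a formal positive charge, while C2, bonded to its hydrogen and to O4, bears a formal negative charge. Barriers from the minimum at the reactant end of the path, in electronic energy, in the gas phase, on geometries optimised at B3LYP-D3(BJ)/def2-SVP. At M06-2X/def2-TZVP this step's barrier is 82.1 kcal/mol, at ωB97M-V/def2-TZVP 81.4 kcal/mol: a move by -0.7 kcal/mol. The 46 steps of its class computed alike show -0.8 kcal/mol in the median for that change, eight of ten between -3.0 kcal/mol and +0.3 kcal/mol: this step lies inside that span. The class moves by -0.8 kcal/mol in the median, by less than its allowance; on a single step the median may help or not; the barrier at ωB97M-V/def2-TZVP of a next step computed alike is estimated by its barrier at M06-2X/def2-TZVP with the class's median added, give or take 2.2 kcal/mol: the sum lay that near in eight of ten or more of the steps counted. If nothing is added, this step's barrier at M06-2X/def2-TZVP is 0.7 kcal/mol off the one at ωB97M-V/def2-TZVP; adding the median gives 81.3 kcal/mol and leaves 0.1 kcal/mol: within the allowance. This step belongs to the 46 steps counted.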